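`O=C[C:5]1=[CH:3][CH2:4][C:9](=O)[O:2][CH2:7]1`

A formyl group stands on C5, and that carbon is one end of the ring's carbon-carbon double bond; the other end is C3, which bears one hydrogen. On its far side C5 is joined to C7, a methylene carbon that carries the ring oxygen O2. Next to C3 stands C4, a further methylene carbon, which is joined to the carbonyl carbon C9. C9 holds its carbonyl oxygen and O2. Read round the ring, the atoms are C5, C3, C4, C9, O2 and C7, six in all, so the reactant `O=C[C:5]1=[CH:3][CH2:4][C:9](=O)[O:2][CH2:7]1` is a cyclic ester with an aldehyde group on the ring.

The ring opens at two places: C4-C9 breaks and C7-O2 breaks. C9 leaves with its carbonyl oxygen and with O2, as `O=[C:9]=[O:2]`, and in this small molecule O2-C9 rises to a double bond. The four carbons C7, C5, C3 and C4 stay joined as an open chain. Along this chain, C4-C3 rises to a double bond, C5-C7 rises to a double bond, and C3-C5 drops to a single bond. No new pair of atoms becomes bonded, and no hydrogen moves from one atom to another.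

The organic product is `O=C[C:5]([CH:3]=[CH2:4])=[CH2:7]`. The formyl group stays on C5, which is now an inner carbon of the chain, with C3 as the other inner carbon. C7 and C4 are its two methylene ends, and C3 keeps its one hydrogen. The aldehyde group itself is drawn unchanged on both sides of the reaction.

As drawn, this reaction is a retro-hetero-Diels-Alder loss of carbon dioxide from a 3,6-dihydro-2-pyranone to a diene; a card of that class is counted over 34 such reactions that we have computed ourselves, each with a path that joins its two ends; all of them start from a 3,6-dihydro-2-pyranone with a group at position 5. A barrier counts from the minimum at the reactant end of the path; all energies are electronic, at ωB97M-V/def2-TZVP//B3LYP-D3(BJ)/def2-SVP in the gas phase. Eight of ten barriers of the card lie between 44.6 kcal/mol and 47.2 kcal/mol; the median is 46.3 kcal/mol. Tried on its own members, each left out in turn, the median of the others misses the calculated barrier by 0.8 kcal/mol on the mean; 85% of these estimates lie within two kcal/mol. The card's estimate for this reaction, made without it, comes to 46.3 kcal/mol. Calculated, the barrier is 43.2 kcal/mol. Against the card's middle eight tenths this barrier lies under the span's lower end. The estimate missed by 3.1 kcal/mol, too high; that is larger than the card's mean error of 0.8 kcal/mol. At the saddle point, for C4-C9 the card's middle eight tenths run from 1.77 Å to 1.82 Å, the card's estimate is 1.79 Å, the calculated length 1.85 Å; for C7-O2 the card's middle eight tenths run from 2.13 Å to 2.18 Å, the card's estimate is 2.16 Å, the calculated length 2.08 Å. By how far its bonds have changed, this is a central transition state.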